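To the forecaster the first thing in these structures was the sulfur-nitrogen double bond and what would become of it. I set the drawing down: `C[C:7](=[CH2:4])[CH2:1][S@@:6](C)=[N:3]C(=O)C1CCC1>>C[C:7]([CH2:4][N:3](C(=O)C1CCC1)[S:6]C)=[CH2:1]`. As drawn, from left to right, this step is a [2,3] rearrangement of an allyl sulfilimine to an N-allyl sulfenamide.

I read the atoms. S6 carries a methyl group, the methylene carbon C1 and the double bond to N3. N3 carries the cyclobutanecarbonyl group. C7 carries a methyl group, C1 and the double bond to the methylene end C4. I name the changes. C4-N3 forms. C1-S6 breaks. C7-C1 rises to a double bond. C4-C7 drops to a single bond. S6-N3 also drops to a single bond.

I follow the reasoning step by step. The forecaster reasoned that a polarized sulfur-nitrogen bond would be given up for a strong carbon-nitrogen single bond. It expected a neutral sulfenamide at the end and a much more stable product. The forecaster concluded that the driving force would be large. It reasoned that a strongly exothermic step should have a transition state resembling the reactant. The forecaster expected the breaking carbon-sulfur bond to be stretched only modestly. It expected the forming carbon-nitrogen bond to be still long. Two effects should count for the barrier. The forecaster thought the acyl group on nitrogen would make the nitrogen a weaker nucleophile and raise the barrier somewhat. It expected the methyl group on C7 to compensate in part. The forecaster concluded with one figure for the barrier and one for each distance. It judged the position along the path to be early.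

I leave the reasoning there and go to the calculation. The saddle point comes at once. It carries a single imaginary frequency of 237i cm-1. I settle the shape of the path now: the path has a single stage.

I take the breaking bond. The optimised reactant has C1-S6 at 1.89 Å at the reactant end of the path. The stretched bond then shows C1-S6 at 2.40 Å at the transition state. The forecast of 2.40 Å for C1-S6 came out exactly right, which counts as a hit.

The new bond is my next question. The computed saddle point has C4-N3 at 2.36 Å. The forecast of 2.20 Å for C4-N3 came out 0.16 Å too short. For scale, the finished bond stands with C4-N3 at 1.47 Å at the product end of the path.

I am done with distances. The height of the climb is the next question. Here the level is ωB97M-V/def2-TZVP//B3LYP-D3(BJ)/def2-SVP in the gas phase, energies are told in electronic energy with zero-point energy and a barrier is measured from the minimum at the reactant end of the path, save where something else is named. I want the overall balance of the step in front of me. The calculation puts it at a reaction energy of -20.0 kcal/mol between the minima at the two ends of the path, in electronic energy with zero-point energy at ωB97M-V/def2-TZVP//B3LYP-D3(BJ)/def2-SVP in the gas phase. Now I look at the climb across the methods. The barrier in electronic energy with zero-point energy above the minimum at the reactant end of the path in the gas phase, always with the saddle point and the minima on both sides as optimised at B3LYP-D3(BJ)/def2-SVP, comes to 11.6 kcal/mol at B3LYP-D3(BJ)/def2-SVP, 18.0 kcal/mol at PBE0-D3(BJ)/def2-TZVP, 17.3 kcal/mol at ωB97X-D/def2-SVP, 21.2 kcal/mol at ωB97X-D/def2-TZVP and 21.5 kcal/mol at ωB97M-V/def2-TZVP. The blind forecast of 22.0 kcal/mol for the barrier in electronic energy with zero-point energy above the minimum at the reactant end of the path at ωB97M-V/def2-TZVP//B3LYP-D3(BJ)/def2-SVP in the gas phase came out 0.5 kcal/mol too high, which counts as a hit.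

Energy is settled for me. I need a gauge of the electrons now. Bond orders are Wiberg bond orders in the IAO basis and charges are IAO charges, at B3LYP-D3(BJ)/def2-SVP. I compare atoms at the two places. For sulfur, the reactant has a charge of 0.83 e on S6 at the reactant end of the path and the saddle point has a charge of 0.58 e on S6 at the transition state. For nitrogen, the reactant has a charge of -0.66 e on N3 at the reactant end of the path and the saddle point has a charge of -0.55 e on N3 at the transition state.

Now the bonds themselves. The two that form and break show a C4-N3 bond order of 0.24 and a C1-S6 bond order of 0.41. The two carbon-carbon links show a C7-C1 bond order of 1.38 and a C4-C7 bond order of 1.54. I check the motion of the saddle point too. C4-N3 makes up 56% of the stretching of the two forming and breaking bonds in the imaginary mode, and C1-S6 makes up 44% of the stretching of the two forming and breaking bonds in the imaginary mode. At the transition state, C1-S6 is further along than C4-N3. I put figures on that. C4-N3 stands at 24% of its change in bond order at the transition state, and C1-S6 stands at 51% of its change in bond order. On average the two forming and breaking bonds stand at 37% of their change in bond order, with a synchronicity of 0.64 at the transition state. The blind forecast that the transition state would be early holds: this is an early transition state.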